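Student: When the diazo ester meets the dicyano alkyne, how does the ring close, and where along the way does the energy peak?

Tutor: Let us begin with what the drawings show. The one partner is `COC(=O)[CH:8]=[N+:1]=[N-:9]`. Its carbon C8 carries one hydrogen and the methyl ester group, and it is joined to N1, which bears the formal positive charge. N1 is joined in turn to the terminal nitrogen N9, which bears the formal negative charge. The other partner is `N#C[C:4]#[C:6]C#N`. Here C4 and C6 are the two carbons of the triple bond, and each of them carries one cyano group, so the two ends of the alkyne are alike as drawn. The product is `COC(=O)[C@@H:8]1[N:1]=[N:9][C:6](C#N)=[C:4]1C#N`, a ring of five atoms.

Comparing the two sides tells us which bonds are involved. C8-C4 forms and N9-C6 forms; these are the two links between the partners. Inside the alkyne, C4-C6 drops to a double bond. Inside the diazo unit, C8-N1 drops to a single bond. In the product C8 still holds its hydrogen and its ester group, and it has become a stereocentre. At the transition state the reacting atoms form a ring of five atoms, and the ester carbonyl group is s-cis to the reacting C8-N1 double bond.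

That leaves open questions which the drawings cannot settle. How high is the barrier? Where on the path does the transition state lie? Do the two new bonds change side by side, or one after the other?

Two conventions are needed for walking along the path. For the energies, the level is B3LYP-D3(BJ)/def2-SVP in the gas phase and the energies are given in electronic energy, unless something else is named; a barrier is counted from the complex of the two partners. For the bonds, bond orders are Wiberg bond orders in the IAO basis.

Now we walk from the reactant end. On the way up, look at the two gaps between the partners, the one at the carbon end of the diazo unit and the one at its nitrogen end: at 24% of the stretch of the path in which the bonds change the electronic energy at B3LYP-D3(BJ)/def2-SVP in the gas phase is 15.6 kcal/mol above the complex of the two partners, with C8-C4 at 2.34 Å (bond order 0.19), N9-C6 at 2.46 Å (0.13).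

Next comes the top itself. In the calculation, the transition state comes at 37% of the stretch of the path in which the bonds change. The climb to that point is a barrier in electronic energy above the complex of the two partners at B3LYP-D3(BJ)/def2-SVP in the gas phase that comes to 17.7 kcal/mol. A second treatment of the same geometries yields a barrier in electronic energy above the complex of the two partners at ωB97M-V/def2-TZVP//B3LYP-D3(BJ)/def2-SVP in the gas phase that comes to 18.3 kcal/mol.

Beyond the top, look again at the same two contacts and at the energy relative to the complex: at 74% of the stretch of the path in which the bonds change the electronic energy at B3LYP-D3(BJ)/def2-SVP in the gas phase is 4.8 kcal/mol below the complex of the two partners, with C8-C4 at 1.64 Å (bond order 0.87), N9-C6 at 1.93 Å (0.67).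

What remains is your question of sequence, and the computed path settles it: along the path C8-C4 changes before N9-C6.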